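`C=C[C:1]#[N+:6][O-:8].O=[N+]([O-])/[CH:2]=[CH:9]/C(F)(F)F`

A nitro group sits on C2 and a trifluoromethyl group on C9, the two carbons of the double bond in `O=[N+]([O-])/C=C/C(F)(F)F`. Each of these two carbons also carries one hydrogen, and the two groups stand on opposite sides of the double bond as drawn. In the other molecule, `C=C[C:1]#[N+:6][O-:8]`, a vinyl group sits on C1, the carbon end of a chain of three atoms: C1, N6 and O8. C1 is triply bonded to N6, which carries a formal positive charge, and N6 is singly bonded to O8, which carries a formal negative charge. C1 bears no hydrogen, and the vinyl group is its one substituent. The reaction as drawn is `C=C[C:1]#[N+:6][O-:8].O=[N+]([O-])/[CH:2]=[CH:9]/C(F)(F)F>>C=C[C:1]1=[N:6][O:8][C@H:2]([N+](=O)[O-])[C@H:9]1C(F)(F)F`. The new bond C1-C9 forms between the carbon bearing the vinyl group and the carbon bearing the trifluoromethyl group, and the new bond O8-C2 forms between the oxygen end of the chain and the carbon bearing the nitro group. In the same step, C9-C2 drops to a single bond and C1-N6 goes from a triple to a double bond. The product is `C=C[C:1]1=[N:6][O:8][C@H:2]([N+](=O)[O-])[C@H:9]1C(F)(F)F`, a five-membered ring of C1, N6, O8, C2 and C9, with one nitrogen, one oxygen and three carbons. In this ring, N6 and O8 carry no formal charge. The vinyl group remains on C1, which is now doubly bonded to N6. The nitro group remains on C2, the ring neighbour of O8, and the trifluoromethyl group remains on C9, the ring neighbour of C1. C2 and C9 are adjacent, each keeps its one hydrogen, and both are drawn as stereocentres. A card of this reaction's class is counted over 37 reactions that we have computed ourselves, each with a path that joins its two ends; each is, as drawn, a 1,3-dipolar cycloaddition of a nitrile oxide to an alkene; all of them pair a nitrile oxide with an (E)-1,2-disubstituted alkene, and have 13 to 16 non-hydrogen atoms in all. Energies are electronic energies at ωB97M-V/def2-TZVP//B3LYP-D3(BJ)/def2-SVP in the gas phase; a barrier counts from the separated molecules. From 8.7 kcal/mol to 14.1 kcal/mol run the middle eight tenths of the card's barriers; the median of all is 11.5 kcal/mol. Tried on its own members, each left out in turn, the median of the others misses the calculated barrier by 1.8 kcal/mol on the mean; 65% of these estimates lie within two kcal/mol. For this reaction the estimate, the median of the other members, is 11.5 kcal/mol. The calculation gives a barrier of 9.6 kcal/mol. Among the card's barriers this one lies inside the span that holds eight of ten. At 1.9 kcal/mol too high, the estimate's miss is about as large as the card's mean error of 1.8 kcal/mol. At the saddle point, for C1-C9 the card's middle eight tenths run from 2.10 Å to 2.23 Å, the card's estimate is 2.19 Å, the calculated length 2.17 Å; for O8-C2 the card's middle eight tenths run from 2.22 Å to 2.42 Å, the card's estimate is 2.31 Å, the calculated length 2.23 Å. By how far its bonds have changed, this is an early transition state.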